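Question: for the rearrangement `CC(=O)O[C:3]([CH2:8][CH2:9][CH:6]=[CH2:5])=[CH2:4]>>CC(=O)O[C:3](=[CH2:8])[CH2:4][CH2:5][CH:6]=[CH2:9]`, how high is the barrier at each of the levels applied to it, and how far does each number stand from that of the level at which the structures were found?

The bonds change within a ring of six atoms at the saddle point, made up of C3, C4, C5, C6, C9 and C8, and the calculation finds this ring as a chair. In the reactant `CC(=O)O[C:3]([CH2:8][CH2:9][CH:6]=[CH2:5])=[CH2:4]` the chain reads off directly. C3 bears the acetoxy group and is doubly bonded to the methylene C4. C3 is also singly bonded to C8, C8 to C9, C9 to C6, and C6 is doubly bonded to the terminal methylene C5. The two methylene ends C4 and C5 are not bonded to each other in the reactant. In the product `CC(=O)O[C:3](=[CH2:8])[CH2:4][CH2:5][CH:6]=[CH2:9]` they are: C5-C4 forms. In the same step C9-C8 breaks. Around the ring, C8-C3 rises to a double bond and C6-C9 rises to a double bond. C3-C4 drops to a single bond, and C5-C6 drops to a single bond. One bond forms and one breaks. The acetoxy group stays on C3 throughout. Written without labels, reactant and product are the same molecule, `C=CCCC(=C)OC(C)=O`.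

The saddle point and the minima on both sides of it were optimised at B3LYP-D3(BJ)/def2-SVP in the gas phase; every other level is a single point on those structures. Two things are open. How high is the barrier at each level? How far does each of the other levels stand from the level of the structures?

A convention comes before the numbers: energies are given in electronic energy at B3LYP-D3(BJ)/def2-SVP in the gas phase, unless something else is named, and a barrier is counted from the minimum at the reactant end of the path.

Now the barriers, with the levels taken one functional after another. For this chair saddle point, keeping the structures of the saddle point and of the minima on both sides as B3LYP-D3(BJ)/def2-SVP gave them, the barrier in electronic energy above the minimum at the reactant end of the path in the gas phase is 32.9 kcal/mol at B3LYP-D3(BJ)/def2-SVP, 33.3 kcal/mol at B3LYP/6-31G(d), 36.2 kcal/mol at M06-2X/def2-SVP, 32.8 kcal/mol at PBE0-D3(BJ)/def2-TZVP and 38.1 kcal/mol at ωB97M-V/def2-TZVP.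

Next the energy of the product end against the reactant end, which the identical unlabelled structures make a natural question. The level of the structures yields a reaction energy of 0.2 kcal/mol in electronic energy between the minima at the two ends of the path at B3LYP-D3(BJ)/def2-SVP in the gas phase. The same functional in the other basis set has a reaction energy of 0.1 kcal/mol in electronic energy between the minima at the two ends of the path at B3LYP/6-31G(d)//B3LYP-D3(BJ)/def2-SVP in the gas phase. Then comes a reaction energy of 0.3 kcal/mol in electronic energy between the minima at the two ends of the path at M06-2X/def2-SVP//B3LYP-D3(BJ)/def2-SVP in the gas phase. The fourth level has a reaction energy of 0.6 kcal/mol in electronic energy between the minima at the two ends of the path at PBE0-D3(BJ)/def2-TZVP//B3LYP-D3(BJ)/def2-SVP in the gas phase. The fifth has a reaction energy of 1.0 kcal/mol in electronic energy between the minima at the two ends of the path at ωB97M-V/def2-TZVP//B3LYP-D3(BJ)/def2-SVP in the gas phase.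

Finally the shifts of the barrier, in the same order of levels. Set against B3LYP-D3(BJ)/def2-SVP, B3LYP/6-31G(d)//B3LYP-D3(BJ)/def2-SVP moves the barrier, counted from the minimum at the reactant end of the path, by 0.4 kcal/mol, which counts as about the same, both in electronic energy in the gas phase. Set against B3LYP-D3(BJ)/def2-SVP, M06-2X/def2-SVP//B3LYP-D3(BJ)/def2-SVP raises the barrier, counted from the minimum at the reactant end of the path, by 3.3 kcal/mol, both in electronic energy in the gas phase. Set against B3LYP-D3(BJ)/def2-SVP, PBE0-D3(BJ)/def2-TZVP//B3LYP-D3(BJ)/def2-SVP moves the barrier, counted from the minimum at the reactant end of the path, by 0.1 kcal/mol, which counts as about the same, both in electronic energy in the gas phase. Set against B3LYP-D3(BJ)/def2-SVP, ωB97M-V/def2-TZVP//B3LYP-D3(BJ)/def2-SVP raises the barrier, counted from the minimum at the reactant end of the path, by 5.2 kcal/mol, both in electronic energy in the gas phase.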